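The reaction as drawn, `COC(=O)[c:5]1[n:2][n:8][cH:11][n:10][n:9]1.COB(OC)[C:4]#[CH:6]>>COB(OC)[C:4]1=[CH:6][C@@:5]2(C(=O)OC)[N:2]=[N:8][C@@H:11]1[N:10]=[N:9]2`, places a methyl ester group on C5 and a hydrogen on C11 of the ring, and a dimethoxyboryl group on C4 and a hydrogen on C6 of the alkyne. As drawn, from left to right, this step is a Diels-Alder reaction of an azine with an alkyne. On the left stand two molecules. The first, `COC(=O)[c:5]1[n:2][n:8][cH:11][n:10][n:9]1`, is a six-membered ring of four nitrogen atoms and two carbon atoms, and the two carbon atoms are separated on each side by a pair of bonded nitrogen atoms. The second, `[CH:6]#[C:4]B(OC)OC`, has a triple bond between C4 and C6. On the right stands one molecule, `COB(OC)[C:4]1=[CH:6][C@:5]2(C(=O)OC)[N:9]=[N:10][C@H:11]1[N:8]=[N:2]2`, a bicycle with C5 and C11 as its bridgeheads, joined by three bridges of two atoms each: N2 and N8, N9 and N10, C6 and C4. Two bonds are new, C5-C6 and C11-C4. They pair the ester-bearing C5 with the hydrogen-bearing C6, and the hydrogen-bearing C11 with the boron-bearing C4. No pair of bonded atoms on the left comes apart on the right. C6-C4 is a double bond in the product. C5-N2, C5-N9, N8-C11 and N10-C11 drop to single bonds, and N2-N8 and N9-N10 rise to double bonds. Both reaction energies are taken between the separate, relaxed molecules of the two sides, the reactant side's energy being taken off the product side's; the class is one in which two molecules become one; everything here is at B3LYP-D3(BJ)/def2-SVP in the gas phase, the geometries and harmonic frequencies too; each species counts as an ideal gas at 1 atm, 298.15 K; what is called the entropy term is minus the temperature times the change of entropy: plus where entropy is lost, minus where it is gained. The electronic reaction energy of this step, -42.9 kcal/mol, becomes -24.4 kcal/mol in free energy: the correction amounts to +18.5 kcal/mol. The entropy term alone comes to +16.3 kcal/mol: the product is one molecule where two moved and turned freely, and that motion is now vibration; zero-point energy and thermal enthalpy account for the other +2.2 kcal/mol of the correction. For the 30,148 computed steps of whatever class in which two molecules become one, the largest with 28 non-hydrogen atoms, +18.1 kcal/mol is the median correction, and from +16.0 kcal/mol to +19.8 kcal/mol lie four in five; so the rule by the count of molecules reads, for a step of no known class: its electronic reaction energy plus 18.1 kcal/mol, with 2.1 kcal/mol as the margin. The margin is too narrow for some kinds of joining, though, whose correction is only about 15 kcal/mol. Among 182 counted steps of this class the median correction is +17.7 kcal/mol; +15.7 kcal/mol to +19.3 kcal/mol holds four in five; this step lies inside that range. The class's rule gives a further step's reaction energy in free energy as its electronic reaction energy plus 17.7 kcal/mol, and its margin is 2.0 kcal/mol, the greatest distance from the median inside that range; at least four in five of the counted steps lie within it; it is the correction's spread that the margin measures: how accurate the reaction energy is at this level is another matter. On this step the rule by the count of molecules gives -24.8 kcal/mol against -24.4 kcal/mol computed: 0.4 kcal/mol apart, inside the count's margin of 2.1 kcal/mol. The class's rule, worked likewise: -42.9 kcal/mol plus 17.7 kcal/mol gives -25.2 kcal/mol, and that lies 0.8 kcal/mol from the computed -24.4 kcal/mol, inside the class's margin of 2.0 kcal/mol; of the two the rule by the count of molecules lands nearer.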